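The bonds to be made and broken can be read from the labels of `C[C:7](=[CH2:9])[CH-:2][N+:5]#[C:4]c1ccc(C#N)cc1>>C[C:7]1=[CH:2][N:5]=[C:4](c2ccc(C#N)cc2)[CH2:9]1`. The step drawn here, read from left to right, is a 1,5-electrocyclisation of a C-vinyl nitrile ylide. The reactant `[CH2:9]=[C:7](C)[CH-:2][N+:5]#[C:4]c1ccc(C#N)cc1` is an open chain, overall neutral, and its reacting atoms run in the sequence C4, N5, C2, C7, C9. It carries two formal charges: plus on N5 and minus on C2. C4-N5 is drawn as a triple bond, C2-C7 as a single bond and C7-C9 as a double bond. The product `C[C:7]1=[CH:2][N:5]=[C:4](c2ccc(C#N)cc2)[CH2:9]1` is a five-membered ring containing one nitrogen atom, and it carries no formal charges. The new bond is C4-C9, which joins the two ends of the chain and closes the ring. No link between neighbouring chain atoms is lost outright; the changes in the others are changes of drawn bond order. C4-N5 drops to a double bond, which makes N5 an imine nitrogen. C7-C9 drops to a single bond, and C2-C7 rises to a double bond. At one end of the new bond, C4 carries a para-cyanophenyl group. At the other end, C9 is a methylene carbon with two hydrogens, and it keeps both in the ring. C7 carries the methyl group, and C2 carries one hydrogen. A reaction energy here is the product side's energy less the reactant side's, taken between the reactant and the product, each at its lowest located minimum; the geometries, the harmonic frequencies and the energies all come from one level, B3LYP-D3(BJ)/def2-SVP in the gas phase; in this class one molecule becomes another. This step's reaction energy: -43.7 kcal/mol in electronic energy, -41.7 kcal/mol with zero-point energy; the correction is +2.0 kcal/mol. Every vibration keeps some energy even at absolute zero, its zero-point energy; no molecule is gained or lost here, so the correction reflects stiffer or softer vibrations, not more or fewer of them. Class aside, over 14,077 computed steps in which one molecule becomes another, none larger than 26 non-hydrogen atoms, the corrections centre on a median of 0.0 kcal/mol, with four in five between -0.9 kcal/mol and +1.8 kcal/mol; so a step of no known class is estimated by its electronic reaction energy unchanged, with 1.8 kcal/mol as the margin. +1.9 kcal/mol is the median correction of 99 counted steps of this one class; four in five of them lie from +1.6 kcal/mol to +2.1 kcal/mol; this step lies inside that range. The reaction energy with zero-point energy of a further step of this class is estimated by its electronic reaction energy plus 1.9 kcal/mol, the margin being 0.3 kcal/mol, as far as that range reaches from the median; both margins are on the correction between the two kinds of energy, neither on the level's own error. On this step the coarser rule adds nothing: -43.7 kcal/mol against -41.7 kcal/mol computed, 2.0 kcal/mol apart, outside the coarser rule's margin of 1.8 kcal/mol. With the class's median instead, -43.7 kcal/mol plus 1.9 kcal/mol makes -41.8 kcal/mol, 0.1 kcal/mol away from the computed -41.7 kcal/mol, inside the class's margin of 0.3 kcal/mol; of the two the class's rule lands nearer. B3LYP-D3(BJ)/def2-SVP puts this step's electronic reaction energy too high: on the same geometries ωB97M-V/def2-TZVP gives -51.3 kcal/mol.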